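A: Take the ethylthio member as drawn: `CCS[C@H]1C[C@@H:4]2[CH:7]=[N:5][C@@:2]1(C)[N:6]=[N:8]2>>CCS[C@H]1C[CH:4]=[CH:7][N:5]=[C:2]1C.[N:8]#[N:6]`. C2 carries a methyl group, N5 and N6, while C4 carries N8, C7 and a hydrogen. The ethylthio group stands on the ring carbon next to C2. The hydrogen member, `C[C@@]12CC[C@@H](C=N1)N=N2`, has a methylene group at that carbon.

B: And what has to happen to the cage?

A: C2-N6 and N8-C4 break, and N6 and N8 leave as `N#N`. The ring left behind, `CCS[C@H]1C[CH:4]=[CH:7][N:5]=[C:2]1C`, has six atoms. In that drawing C2-N5 rises to a double bond, C4-C7 rises to a double bond, and C7-N5 drops to a single bond.

B: So the group stands on no atom that loses a bond. What would one expect from it from the structures alone?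

A: The forecaster reasoned that the lone pairs of sulfur would stabilize partial positive character at C2 while C2-N6 lengthened. It also thought the group would push the caged reactant up more than the transition state. The forecaster judged the group too remote to add any penalty at the transition state. The forecaster concluded that the ethylthio member would have the lower barrier, and it guessed a definite gap between the two.

B: And the barriers?

A: Unless something else is named, an energy here is an electronic energy at ωB97M-V/def2-TZVP on geometries from B3LYP-D3(BJ)/def2-SVP in the gas phase, and a barrier is counted from the reactant at its lowest located minimum. The blind forecast that the ethylthio member would have the lower barrier does not hold: the barrier in electronic energy above the reactant at its lowest located minimum at ωB97M-V/def2-TZVP//B3LYP-D3(BJ)/def2-SVP in the gas phase for the ethylthio member, 12.1 kcal/mol, is higher than that for the hydrogen member, 10.8 kcal/mol.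

B: The size of the gap?

A: The blind forecast of 1.5 kcal/mol for the gap by which the ethylthio member would lie below the other, both barriers taken in electronic energy above the reactant at its lowest located minimum at ωB97M-V/def2-TZVP//B3LYP-D3(BJ)/def2-SVP in the gas phase, came out 2.8 kcal/mol too large. In the calculation, the barrier in electronic energy above the reactant at its lowest located minimum at ωB97M-V/def2-TZVP//B3LYP-D3(BJ)/def2-SVP in the gas phase of the ethylthio member lies 1.3 kcal/mol above that of the hydrogen member.

B: Now the two breaking bonds at each transition state. C2-N6 stands on the carbon next to the group, and N8-C4 lies across the ring from it. How long are they?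

A: C2-N6 at the transition state of the ethylthio member, 1.80 Å, and N8-C4, 1.83 Å, are about the same. C2-N6 at the transition state of the hydrogen member, 1.81 Å, and N8-C4, 1.84 Å, are about the same.

B: And how far has each bond come?

A: The bond orders are of Wiberg's kind, in the IAO basis, at B3LYP-D3(BJ)/def2-SVP. N8-C4 and C2-N6 are about equally far along at the transition state of the ethylthio member. Likewise, at the transition state of the hydrogen member, N8-C4 and C2-N6 are about equally far along. The two members are about the same in the C2-N6 distance, the N8-C4 distance, the mean share of their change in bond order that the two breaking bonds have made and the synchronicity, all at the transition state.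

B: Where on the path do these saddle points stand?

A: The transition state is early in both members.

B: And where does the step end?

A: The reaction energy in electronic energy between the separate, relaxed molecules of the two sides at ωB97M-V/def2-TZVP//B3LYP-D3(BJ)/def2-SVP in the gas phase for the ethylthio member, -35.7 kcal/mol, is lower than that for the hydrogen member, -34.3 kcal/mol.

B: One more look at the barriers, on the geometries' own footing?

A: The barrier in electronic energy above the reactant at its lowest located minimum at B3LYP-D3(BJ)/def2-SVP in the gas phase for the ethylthio member, 8.6 kcal/mol, is higher than that for the hydrogen member, 7.1 kcal/mol.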